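Here is the step as drawn, and I read it group by group: `COc1ccc(/[C:5](=[CH:2]/[CH-:6][N+:7]#[C:10]C)[CH3:3])cc1>>COc1ccc([C:5](/[CH:2]=[CH:6]\[N:7]=[CH:10]\C)=[CH2:3])cc1`. C3 is a methyl carbon on C5, and it holds H3. C5 also bears a methoxyphenyl ring and is double-bonded to C2. C2 is joined to C6, which carries the formal minus charge. C6 is bonded to N7, which carries the formal plus charge. N7 is triple-bonded to C10, and C10 bears the other methyl group. Counting C3, C5, C2, C6, N7 and C10, I get a chain of six atoms.

As drawn, from left to right, this step is a [1,6] shift of hydrogen from a methyl group, cis to the dipole on the far carbon of the vinyl group, to the nitrile carbon of a C-vinyl nitrile ylide, giving a 2-azatriene.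

Now the bonds. H3-C10 forms and H3-C3 breaks. C3-C5 rises to a double bond, C5-C2 drops to a single bond, C2-C6 rises to a double bond, and N7-C10 drops to a double bond. The product carries no formal charges.

I have four open questions. How high is the barrier? How does that number move as the kind of energy changes? What do other levels give on the same geometries? Where does the step end?

I fix the setting, unless another is named: electronic energy, ωB97M-V/def2-TZVP//B3LYP-D3(BJ)/def2-SVP, the gas phase, with a barrier measured from the minimum at the reactant end of the path. For H3 to travel from C3 to C10, the calculation gives an 11.8 kcal/mol barrier at ωB97M-V/def2-TZVP//B3LYP-D3(BJ)/def2-SVP in the gas phase, in electronic energy, above the minimum at the reactant end of the path.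

That is my baseline. Now I change the kind of energy, one term at a time. Zero-point energy is the vibrational energy that a molecule retains even at absolute zero. With that term in place, the step has a 9.7 kcal/mol barrier at ωB97M-V/def2-TZVP//B3LYP-D3(BJ)/def2-SVP in the gas phase, in electronic energy with zero-point energy, above the minimum at the reactant end of the path. I note the shift as well: the barrier, counted from the minimum at the reactant end of the path, falls by 2.1 kcal/mol when electronic energy with zero-point energy takes the place of electronic energy at B3LYP-D3(BJ)/def2-SVP in the gas phase.

Enthalpy is next, and the step has an 8.7 kcal/mol barrier at ωB97M-V/def2-TZVP//B3LYP-D3(BJ)/def2-SVP in the gas phase, in enthalpy, above the minimum at the reactant end of the path. Its shift comes straight after: the barrier, counted from the minimum at the reactant end of the path, falls by 3.1 kcal/mol when enthalpy takes the place of electronic energy at B3LYP-D3(BJ)/def2-SVP in the gas phase.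

I move on to free energy. The harmonic treatment brings an 11.5 kcal/mol barrier at ωB97M-V/def2-TZVP//B3LYP-D3(BJ)/def2-SVP in the gas phase, in free energy (harmonic, 1 atm), above the minimum at the reactant end of the path. On the shift, the barrier, counted from the minimum at the reactant end of the path, moves by 0.3 kcal/mol when free energy (harmonic, 1 atm) takes the place of electronic energy at B3LYP-D3(BJ)/def2-SVP in the gas phase: the two values count as about the same.

Then I treat the low modes. This brings a 10.8 kcal/mol barrier at ωB97M-V/def2-TZVP//B3LYP-D3(BJ)/def2-SVP in the gas phase, in free energy (low modes after Grimme, 1 atm), above the minimum at the reactant end of the path. Here too I check the shift: the barrier, counted from the minimum at the reactant end of the path, moves by 1.0 kcal/mol when free energy (low modes after Grimme, 1 atm) takes the place of electronic energy at B3LYP-D3(BJ)/def2-SVP in the gas phase: the two values count as about the same.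

The standard state is the last term to change. The harmonic route now brings an 11.5 kcal/mol barrier at ωB97M-V/def2-TZVP//B3LYP-D3(BJ)/def2-SVP in the gas phase, in free energy (harmonic, 1 M), above the minimum at the reactant end of the path. The low-mode route brings a 10.8 kcal/mol barrier at ωB97M-V/def2-TZVP//B3LYP-D3(BJ)/def2-SVP in the gas phase, in free energy (low modes after Grimme, 1 M), above the minimum at the reactant end of the path.

Now I return to bare electronic energy, keep the geometries and change the level. With the saddle point and the minima on both sides kept as optimised at B3LYP-D3(BJ)/def2-SVP, the barrier in electronic energy above the minimum at the reactant end of the path in the gas phase comes to 9.9 kcal/mol at B3LYP-D3(BJ)/def2-SVP, 10.8 kcal/mol at B3LYP-D3(BJ)/def2-TZVP, 11.6 kcal/mol at M06-2X/6-31G(d), 11.5 kcal/mol at ωB97X-D/def2-TZVP and 11.8 kcal/mol at ωB97M-V/def2-TZVP.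

I take the shifts one at a time. With B3LYP-D3(BJ)/def2-SVP as the reference, B3LYP-D3(BJ)/def2-TZVP//B3LYP-D3(BJ)/def2-SVP moves the barrier, counted from the minimum at the reactant end of the path, by no more than 0.9 kcal/mol, in electronic energy in the gas phase: the two values count as about the same. With B3LYP-D3(BJ)/def2-SVP as the reference, M06-2X/6-31G(d)//B3LYP-D3(BJ)/def2-SVP gives a barrier, counted from the minimum at the reactant end of the path, that is 1.7 kcal/mol higher, in electronic energy in the gas phase. With B3LYP-D3(BJ)/def2-SVP as the reference, ωB97X-D/def2-TZVP//B3LYP-D3(BJ)/def2-SVP gives a barrier, counted from the minimum at the reactant end of the path, that is 1.6 kcal/mol higher, in electronic energy in the gas phase.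

That leaves the last question: where does the step lead? The step has a -24.7 kcal/mol reaction energy at ωB97M-V/def2-TZVP//B3LYP-D3(BJ)/def2-SVP in the gas phase, in electronic energy, between the minima at the two ends of the path. It also shows a -17.4 kcal/mol reaction energy at B3LYP-D3(BJ)/def2-SVP in the gas phase, in electronic energy, between the minima at the two ends of the path.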